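`COC(=O)C[N-:8]/[N+:4](C)=[N:1]/C.C[CH:3]=[CH2:7]>>COC(=O)C[N:8]1[N:4](C)[N:1](C)[CH2:7][C@@H:3]1C`

`COC(=O)[N-:8]/[N+:4](C)=[N:1]/C.C[CH:3]=[CH2:7]>>COC(=O)[N:8]1[N:4](C)[N:1](C)[CH2:7][C@@H:3]1C`

The two reactions shown share their class: either one, taken from left to right as drawn, is a 1,3-dipolar cycloaddition of an azimine to an alkene.

Both the (methoxycarbonyl)methyl member and the methoxycarbonyl member join the same alkene, propene, to an azimine through the same five reacting atoms: N1, N4 and N8 of the azimine, C3 and C7 of the alkene. On the left-hand side of each reaction stand two separate molecules: the azimine, with a double bond N1-N4, a positive formal charge on N4 and a negative formal charge on N8, and the alkene, with its double bond C7-C3 and a methyl group on C3. On the right-hand side stands one molecule, a saturated ring of five atoms with no formal charges, in the sequence N1, N4, N8, C3, C7. Two bonds form, N1-C7 and N8-C3, and neither exists on the left-hand side. N1-N4 drops to a single bond, and C7-C3 drops to a single bond. The changed group sits on N8, an atom whose bonds change, on both sides of each reaction. In the methoxycarbonyl member the carbonyl carbon of the ester is bonded directly to N8; in the (methoxycarbonyl)methyl member a methylene carbon stands between N8 and that carbonyl carbon, which puts it two bonds from N8.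

Both reaction energies are defined alike: the difference between the separate, relaxed molecules of the two sides, with the left-hand side subtracted; only the medium changes; the reaction energies stay electronic and at B3LYP-D3(BJ)/def2-SVP; lower means more negative or less positive, and a lower member is named only where the two differ by more than 1.0 kcal/mol; the same structures, those optimised in the gas phase, are used in both media.

The (methoxycarbonyl)methyl member's reaction energy in the gas phase amounts to -32.5 kcal/mol, the methoxycarbonyl member's to -41.7 kcal/mol: a difference of 9.2 kcal/mol, and the methoxycarbonyl member lies lower.

The reaction energies in a conductor-like polarizable continuum model of acetonitrile are -28.6 kcal/mol (the (methoxycarbonyl)methyl member) and -36.0 kcal/mol (the methoxycarbonyl member), so that the methoxycarbonyl member lies 7.4 kcal/mol lower.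

The difference, the methoxycarbonyl member's reaction energy less the (methoxycarbonyl)methyl member's, is itself a reaction energy: that of a formal exchange, the methoxycarbonyl member's reaction run forwards and the (methoxycarbonyl)methyl member's run backwards.

On going from the gas phase to the conductor-like model of acetonitrile the reaction energy of the (methoxycarbonyl)methyl member shifts by +3.9 kcal/mol, the one of the methoxycarbonyl member by +5.7 kcal/mol; the difference was -9.2 kcal/mol and becomes -7.4 kcal/mol: a change of 1.8 kcal/mol.

For 300 counted pairs from 222 reactions of the class, the median sizes are 6.1 kcal/mol for the shift of a reaction energy and 1.0 kcal/mol for the change of a difference; in eight pairs out of ten the change stays at 1.8 kcal/mol or less; ranking is possible in the gas phase for 235 pairs: in the conductor-like model of acetonitrile the ranking comes out the same in 204, opposite in 1, too close to call in 30; this pair was itself counted for the class.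

In the case of one more pair from this class, the difference in the gas phase is kept as the estimate in the conductor-like model of acetonitrile, with 1.8 kcal/mol either way covering eight cases out of ten; the lower member stays the lower in 204 of 235 pairs that can be ranked; for a single reaction energy the median shift is 6.1 kcal/mol: at least twice a difference's 1.0 kcal/mol; the accuracy of the continuum model is not what these counts test.

For this pair the rule is off by 1.8 kcal/mol, a miss within the 1.8 kcal/mol that covers eight pairs in ten; the ranking is the same both times: the methoxycarbonyl member lies lower in the gas phase and in the conductor-like model of acetonitrile.

How often such an estimate holds was counted on some computed cases of the class; for further cases it may hold less often.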